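Which groups sit on or next to the reacting atoms in `CO[C@H:6]1[CH:5]=[C:7](OC(C)(C)C)[C:3]1=O>>CO/[CH:6]=[CH:5]/[C:7](OC(C)(C)C)=[C:3]=O`? C6 carries a methoxy group and one hydrogen, and it is drawn as a stereocentre. C7 carries a tert-butoxy group. C5 carries one hydrogen. C3 is a carbonyl carbon, double-bonded to its oxygen.

The step drawn here, read from left to right, is an electrocyclic ring opening of a cyclobutenone to a vinylketene.

What is each molecule? The left side is `CO[C@H]1C=C(OC(C)(C)C)C1=O`, a four-membered carbon ring with one double bond between ring atoms and a ketone carbonyl as a ring member. The right side is `CO/C=C/C(=C=O)OC(C)(C)C`, an open chain with no ring left in it. One end of this chain is the ketene unit, a carbon double-bonded both to oxygen and to its carbon neighbour. The other end is the methoxy-bearing alkene carbon. Each side is a single molecule, and the two hold the same atoms.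

Which bonds are gone, and which are new? C3-C6 breaks. No pair of atoms on the right is bonded that was unbonded on the left. C3-C7 rises to a double bond, and C5-C6 rises to a double bond. C7-C5 drops to a single bond.

What becomes of the stereocentre? C6 is an alkene carbon on the right, and the stereocentre is gone. The new double bond is drawn trans, with the methoxy group on C6 and C7 on the C5 end lying across from each other.

Both reaction energies are taken between the reactant and the product, each at its lowest located minimum, the reactant side's energy being taken off the product side's; everything here is at B3LYP-D3(BJ)/def2-SVP in the gas phase, the geometries and harmonic frequencies too; in this class one molecule becomes another.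

This step's reaction energy is 7.1 kcal/mol in electronic energy and 6.3 kcal/mol with zero-point energy: a correction of -0.8 kcal/mol.

Every vibration keeps some energy even at absolute zero, its zero-point energy; no molecule is gained or lost here, so the correction reflects stiffer or softer vibrations, not more or fewer of them.

Taking every class together, over 14,077 computed steps in which one molecule becomes another, none larger than 26 non-hydrogen atoms, the median correction is 0.0 kcal/mol, four in five from -0.9 kcal/mol to +1.8 kcal/mol; where no class is known, nothing is added to the electronic reaction energy; keep a margin of 1.8 kcal/mol.

-1.0 kcal/mol is the median correction of 919 counted steps of this one class; four in five of them lie from -1.3 kcal/mol to -0.6 kcal/mol; this step lies inside that range.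

To estimate the reaction energy with zero-point energy of a further step of this class, take 1.0 kcal/mol off its electronic reaction energy and allow 0.4 kcal/mol, as far as that range reaches from the median; what the margin covers is the correction's spread, not the error of a reaction energy.

Here the rule by the count of molecules leaves 7.1 kcal/mol as it stands, and the calculation gives 6.3 kcal/mol: a gap of 0.8 kcal/mol, inside that rule's margin of 1.8 kcal/mol.

The class's rule on this step: 7.1 kcal/mol less 1.0 kcal/mol gives 6.1 kcal/mol, 0.2 kcal/mol from the computed 6.3 kcal/mol, inside the class's margin of 0.4 kcal/mol; here the class's rule comes nearer.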